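Two bonds have to break in `C[C:2]1=[C:5](C(F)(F)F)[C@H:1]2CC[C@@H:3]1[C:8]2=[O:9]>>C[C:2]1=[CH:3]CC[CH:1]=[C:5]1C(F)(F)F.[C-:8]#[O+:9]`: C1-C8 and C3-C8. The product side shows no new link between atoms that were apart in the reactant, so every other change on the list is a change of bond order.

What holds C8 in place? The reactant, `C[C:2]1=[C:5](C(F)(F)F)[C@H:1]2CC[C@@H:3]1[C:8]2=[O:9]`, is a bridged bicycle with C1 and C3 as its two bridgehead carbons, each bearing one hydrogen. Three bridges join them: the carbonyl carbon C8 with its oxygen O9, a chain of two methylene carbons, and the alkene carbons C5 and C2. C5 carries the trifluoromethyl group and is bonded to C1; C2 carries the methyl group and is bonded to C3.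

What becomes of the bridge? With C1-C8 and C3-C8 broken, C8 has O9 as its sole neighbour, and the pair leaves as carbon monoxide, `[C-:8]#[O+:9]`. C8-O9 is drawn as a double bond in the reactant and as a triple bond in this product, with a formal negative charge on C8 and a formal positive charge on O9.

What becomes of the ring? The six-membered ring of C1, C5, C2, C3 and the two methylene carbons stays intact in `C[C:2]1=[CH:3]CC[CH:1]=[C:5]1C(F)(F)F`. C1-C5 rises to a double bond. C2-C3 rises to a double bond. C5-C2 drops to a single bond, so the carbons bearing the methyl and trifluoromethyl groups now stand between the two double bonds.

Does the drawn bookkeeping balance? Two single bonds go and one double bond becomes single, which removes three bonds' worth of order. Two ring double bonds appear and the carbon-oxygen bond gains a third bond, which restores three.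

How high is the saddle point between these structures?

No structure was relaxed in a solvent: each number there rests on single points at the gas-phase geometries and is set against the gas phase; energies are electronic, at B3LYP-D3(BJ)/def2-SVP, the barrier counted from the minimum at the reactant end of the path; 0.5 kcal/mol or less counts as about the same.

The calculation finds a barrier of 35.4 kcal/mol in the gas phase for the extrusion of carbon monoxide.

With the conductor-like model, acetonitrile raises the barrier by 1.9 kcal/mol; toluene raises it by 1.0 kcal/mol.

With SMD, acetonitrile raises the barrier by 2.8 kcal/mol; toluene raises it by 2.0 kcal/mol.

For toluene SMD leaves the barrier 1.0 kcal/mol above the conductor-like model's, the larger of the two gaps between the models.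

Charges are IAO charges.

The labelled atoms are the ring carbons C1, C2, C3 and C5 and the carbonyl atoms C8 and O9; at them C1-C8 and C3-C8 break, C1-C5 and C2-C3 rise to double bonds, C5-C2 drops to a single bond, and C8-O9 becomes a triple bond.

The labelled atoms bear 0.44 e less charge, whatever its sign, at the transition state than at the reactant end of the path.

Of every 100 steps computed alike whose labelled atoms bear over 0.10 e less charge, signs aside, at the transition state, acetonitrile in the conductor-like model lowers the barrier in 31, leaves it about the same in 35 and raises it in 34: this step is one of the 34 with the higher barrier; in SMD acetonitrile raises this step's barrier.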